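Let us start with what you can read off the drawing. Here is the methoxymethyl reaction: `CC[CH:3]=[N+:5]=[N-:1].COC[C:9]#[C:7]C>>CC[C@H:3]1[N:5]=[N:1][C:7](C)=[C:9]1COC`. The diazo compound `CC[CH:3]=[N+:5]=[N-:1]` carries an ethyl group on C3. The alkyne `C[C:7]#[C:9]COC` has a methyl group on C7 and the methoxymethyl group on C9. In the second reaction the same diazo compound meets `C[C:7]#[C:9]CC`, which has a methyl group on C7 and an ethyl group on C9. What has changed, then? One group, and it stands on C9, an atom that gains a bond. C3-C9 forms, N1-C7 forms, and the product carries a five-membered ring.

What would you expect from these structures alone? The forecaster reasoned that both groups would take up comparable space next to the forming C3-C9 bond. It reasoned that the diazo carbon C3 would act as a nucleophile toward the triple bond. The forecaster thought the ether oxygen would withdraw electron density inductively, and it expected a lower-lying empty orbital on the triple bond. It expected more positive character on C9, the carbon that C3 should attack. The forecaster concluded that the methoxymethyl member would have the lower barrier, and it expected a gap of the size an inductive effect should give at that distance.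

Here the level is ωB97M-V/def2-TZVP//B3LYP-D3(BJ)/def2-SVP in the gas phase, energies are told in electronic energy and a barrier is measured from the separated molecules, save where something else is named. The blind forecast that the methoxymethyl member would have the lower barrier holds: the barrier in electronic energy above the separated molecules at ωB97M-V/def2-TZVP//B3LYP-D3(BJ)/def2-SVP in the gas phase for the ethyl member, 17.1 kcal/mol, is higher than that for the methoxymethyl member, 14.3 kcal/mol. As for the size of the gap, the blind forecast of 1.5 kcal/mol for the gap by which the methoxymethyl member would lie below the other, both barriers taken in electronic energy above the separated molecules at ωB97M-V/def2-TZVP//B3LYP-D3(BJ)/def2-SVP in the gas phase, came out 1.3 kcal/mol too small, which counts as a hit. Read from the ethyl member to the methoxymethyl member, the barrier in electronic energy above the separated molecules at ωB97M-V/def2-TZVP//B3LYP-D3(BJ)/def2-SVP in the gas phase of the methoxymethyl member lies 2.8 kcal/mol below that of the ethyl member.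

What do the two transition states look like? For the bonds and atoms you are about to compare, charges are IAO charges and bond orders are Wiberg bond orders in the IAO basis, at B3LYP-D3(BJ)/def2-SVP. Where on the path does each saddle point sit? The transition state is early in both members. Next take the two forming bonds, C3-C9 and N1-C7, and the atoms at their ends. The two members are about the same in the mean share of their change in bond order that the two forming bonds have made, the charge on C3, the charge on N1, the charge on C7 and the synchronicity, all at the transition state. That leaves C9, the atom with the changed group. The methoxymethyl member shows C9 with a charge of -0.12 e at the transition state of the methoxymethyl member, and the ethyl member shows C9 with a charge of -0.10 e at the transition state of the ethyl member.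

Where does the step end? The reaction energy in electronic energy between the separate, relaxed molecules of the two sides at ωB97M-V/def2-TZVP//B3LYP-D3(BJ)/def2-SVP in the gas phase for the ethyl member, -58.8 kcal/mol, is higher than that for the methoxymethyl member, -60.1 kcal/mol. What do the barriers look like at the level of the geometries? The barrier in electronic energy above the separated molecules at B3LYP-D3(BJ)/def2-SVP in the gas phase for the methoxymethyl member, 11.0 kcal/mol, is lower than that for the ethyl member, 13.7 kcal/mol.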